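Let's put the step on the board: `CC(C)/[CH:4]=[S+:1]/[O-:6].C/[CH:7]=[CH:8]\OC(F)(F)F>>CC(C)[C@@H:4]1[S:1][O:6][C@H:7](C)[C@@H:8]1OC(F)(F)F`. We start with what sits on the reacting atoms. C4 carries an isopropyl group and one hydrogen, and it is double-bonded to S1, which bears the positive charge and is joined to O6, the atom with the negative charge. On the other partner, C7 carries a methyl group, C8 carries a trifluoromethoxy group through its oxygen, and these two carbons share a double bond.

The step drawn here, read from left to right, is a 1,3-dipolar cycloaddition of a sulfine (a thiocarbonyl oxide) to an alkene.

We can read the bond changes straight from the drawing. C4-C8 forms, O6-C7 forms, C4-S1 drops to a single bond, and C8-C7 drops to a single bond. The product is a five-membered ring of C4, S1, O6, C7 and C8, with the isopropyl group on C4, the trifluoromethoxy group on C8 and the methyl group on C7.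

The saddle point and the minima on both sides were optimised at B3LYP-D3(BJ)/def2-SVP. At the saddle point the reacting atoms form a ring of five atoms, in the endo arrangement, with methyl as the reference group. Two questions stand open for us. How high is this saddle point above the two molecules, and what does each further level of theory give for it?

Energies are given in electronic energy at B3LYP-D3(BJ)/def2-SVP in the gas phase, unless something else is named, and a barrier is counted from the separated molecules. The climb to the saddle point comes out as a barrier of 8.5 kcal/mol in electronic energy above the separated molecules at B3LYP-D3(BJ)/def2-SVP in the gas phase. For the whole step the calculation gives a reaction energy of -42.6 kcal/mol in electronic energy between the separate, relaxed molecules of the two sides at B3LYP-D3(BJ)/def2-SVP in the gas phase.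

Now we go through the remaining names one after another. With the first of them we have a barrier of 9.1 kcal/mol in electronic energy above the separated molecules at B3LYP-D3(BJ)/6-31G(d)//B3LYP-D3(BJ)/def2-SVP in the gas phase. Beside it stands a reaction energy of -41.6 kcal/mol in electronic energy between the separate, relaxed molecules of the two sides at B3LYP-D3(BJ)/6-31G(d)//B3LYP-D3(BJ)/def2-SVP in the gas phase. In electronic energy in the gas phase, the change from B3LYP-D3(BJ)/def2-SVP to B3LYP-D3(BJ)/6-31G(d)//B3LYP-D3(BJ)/def2-SVP moves the barrier, counted from the separated molecules, by 0.5 kcal/mol, which counts as about the same.

We write up the next name. What does the saddle point come to there? We find a barrier of 11.5 kcal/mol in electronic energy above the separated molecules at M06-2X/6-31G(d)//B3LYP-D3(BJ)/def2-SVP in the gas phase. The step as a whole carries a reaction energy of -50.9 kcal/mol in electronic energy between the separate, relaxed molecules of the two sides at M06-2X/6-31G(d)//B3LYP-D3(BJ)/def2-SVP in the gas phase. In electronic energy in the gas phase, the change from B3LYP-D3(BJ)/def2-SVP to M06-2X/6-31G(d)//B3LYP-D3(BJ)/def2-SVP raises the barrier, counted from the separated molecules, by 3.0 kcal/mol.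

Then comes the third name on the board. Its climb is a barrier of 13.6 kcal/mol in electronic energy above the separated molecules at ωB97X-D/def2-SVP//B3LYP-D3(BJ)/def2-SVP in the gas phase. With that goes a reaction energy of -47.5 kcal/mol in electronic energy between the separate, relaxed molecules of the two sides at ωB97X-D/def2-SVP//B3LYP-D3(BJ)/def2-SVP in the gas phase. In electronic energy in the gas phase, the change from B3LYP-D3(BJ)/def2-SVP to ωB97X-D/def2-SVP//B3LYP-D3(BJ)/def2-SVP raises the barrier, counted from the separated molecules, by 5.1 kcal/mol.

One name remains. What do we read for the saddle point there? It stands at a barrier of 23.5 kcal/mol in electronic energy above the separated molecules at ωB97X-D/def2-TZVP//B3LYP-D3(BJ)/def2-SVP in the gas phase. The two sides of the step are set apart by a reaction energy of -28.6 kcal/mol in electronic energy between the separate, relaxed molecules of the two sides at ωB97X-D/def2-TZVP//B3LYP-D3(BJ)/def2-SVP in the gas phase. In electronic energy in the gas phase, the change from B3LYP-D3(BJ)/def2-SVP to ωB97X-D/def2-TZVP//B3LYP-D3(BJ)/def2-SVP raises the barrier, counted from the separated molecules, by 15.0 kcal/mol.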